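`Cl[C:3]([CH:9]=[C:2]=[O:7])=[O:10].C[Si](C)(C)[C:1]#[CH:6]`

A chlorine atom sits on C3, the carbon that also bears the carbonyl oxygen O10. C3 is joined through C9, which bears a hydrogen, to the ketene carbon C2 with its oxygen O7. In the alkyne a trimethylsilyl group sits on C1, while C6 bears a hydrogen. The reaction as drawn is `Cl[C:3]([CH:9]=[C:2]=[O:7])=[O:10].C[Si](C)(C)[C:1]#[CH:6]>>C[Si](C)(C)[c:1]1[o:10][c:3](Cl)[cH:9][c:2](=[O:7])[cH:6]1`. As drawn, from left to right, this step is a [4+2] cycloaddition of an alpha-oxoketene with an alkyne to a 4H-pyran-4-one. The drawn product holds a six-membered ring with one oxygen atom in it. The new bonds are O10-C1 and C2-C6, and O7 stays on C2 as the ring carbonyl oxygen. Chlorine stays on C3 and the trimethylsilyl group stays on C1 in the drawn product.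

From these structures the forecaster reasoned that C2 would be strongly electrophilic and would accept electrons from the alkyne with little distortion. It thought that O10 would be the more reluctant end of the four-atom unit. The forecaster judged that C6 would be the more exposed end of the alkyne and, probably mistakenly, the more nucleophilic end, which in a silylalkyne is usually the silicon-bearing carbon, here C1. From the forecaster's premises one would expect C2-C6 to form ahead of O10-C1. The forecaster concluded that the path would run in two stages, with the carbon-oxygen bond closing only once the barrier had been crossed. It expected the transition state to be central. The forecaster argued that an alkyne would be a poorer partner than an alkene and that the ketene end would be very reactive, and it guessed a barrier from the two.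

For the path that follows, the level is B3LYP-D3(BJ)/def2-SVP in the gas phase and the energies are given in electronic energy, unless something else is named; a barrier is counted from the complex of the two partners. Throughout, charges are IAO charges and bond orders are Wiberg bond orders in the IAO basis. Turning to the atoms C2, C6, O10 and C1, 25% into the stretch of the path in which the bonds change, the electronic energy at B3LYP-D3(BJ)/def2-SVP in the gas phase stands at 17.5 kcal/mol above the complex of the two partners; O10-C1 is 2.49 Å long (bond order 0.06), C2-C6 is 1.99 Å long (0.36).

Where does the transition state lie? The transition state comes at 31% of the stretch of the path in which the bonds change. Concerning location, the blind forecast that the transition state would be central does not hold: judged by how far the bond changes have come at the transition state, 27% on average (under 40% early, over 60% late), the transition state is early; the per cent of the stretch says where it lies on the way, which is another measure.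

How high does this saddle point stand? For its height the calculation gives a 24.7 kcal/mol barrier in electronic energy above the complex of the two partners at ωB97M-V/def2-TZVP//B3LYP-D3(BJ)/def2-SVP in the gas phase. The path itself carries an 18.1 kcal/mol barrier in electronic energy above the complex of the two partners at B3LYP-D3(BJ)/def2-SVP in the gas phase. The blind forecast of 22.0 kcal/mol for the barrier in electronic energy above the complex of the two partners at B3LYP-D3(BJ)/def2-SVP in the gas phase lies 3.9 kcal/mol over the calculated value.

Do the two new bonds change together or one after the other? C2-C6 is half changed at 34% of the stretch of the path in which the bonds change, and O10-C1 is half changed at 68% of that stretch. The blind forecast that C2-C6 would change before O10-C1 along the path holds: along the path O10-C1 lags behind C2-C6. The forecast that the path would run in two stages does not hold: along the path the bonds change in one stage.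

Returning to O10-C1 and C2-C6, 97% into the stretch of the path in which the bonds change, the electronic energy at B3LYP-D3(BJ)/def2-SVP in the gas phase stands at 20.1 kcal/mol below the complex of the two partners; O10-C1 is 1.52 Å long (bond order 0.92), C2-C6 is 1.49 Å long (1.03). At 97% of that stretch the path is not yet at its end: the energy there lies 18.1 kcal/mol above the minimum at the product end of the path. The calculation gives a -38.2 kcal/mol reaction energy in electronic energy between the minima at the two ends of the path at B3LYP-D3(BJ)/def2-SVP in the gas phase.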